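Which bonds change in this step, and how high is its barrier?

Start with the reaction as drawn: `C/[C:7](=[CH:2]/[C:8](c1ccncc1)=[O:5])[O:1][CH:4]=O>>C[C:7](/[CH:2]=[C:8](/c1ccncc1)[O:5][CH:4]=O)=[O:1]`. The step drawn here, read from left to right, is a 1,5-shift of an acyl group between the two oxygens of an enol ester of a 1,3-dicarbonyl compound.

Take the reactant group by group. Its backbone is the three-carbon chain C7, C2, C8. C7 bears a methyl group and the oxygen O1, and a double bond joins it to C2. C2 bears one hydrogen. C8 is a ketone carbon: it holds O5 by a double bond and bears a pyridine ring, attached through the ring carbon opposite the ring nitrogen. The acyl group here is a formyl group. Its carbon, C4, bears one hydrogen and a doubly bonded oxygen, and its remaining bond goes to O1. O1 therefore links the formyl group to C7, and O5 stands at the other end of the chain, on C8, with no bond to C4.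

Two bonds at C4 are involved: O5-C4 forms and O1-C4 breaks. The other four bonds change in order along the chain and at its two oxygens. C7-O1 rises to a double bond, and C8-C2 rises to a double bond. O5-C8 drops to a single bond, and C2-C7 drops to a single bond. No carbon-carbon bond forms or breaks, and the bonds of the methyl group and the pyridine ring are the same on both sides.

What is new in the product is that the formyl group is bonded to O5, which makes C8 the enol ester carbon beside the pyridine ring, and that C7, with its methyl group, is now the ketone carbon.

In this class one molecule passes through the saddle point; level, geometries and harmonic frequencies: B3LYP-D3(BJ)/def2-SVP; an ideal gas, 298.15 K, 1 atm; barriers count from the reactant at its lowest located minimum.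

From electronic to Gibbs free energy a barrier adds three changes: zero-point energy, thermal enthalpy, and entropy times minus the temperature.

The barrier goes from 10.5 kcal/mol in electronic energy to 11.5 kcal/mol in free energy: by +1.0 kcal/mol.

The entropy term alone comes to +1.9 kcal/mol: a single molecule keeps its translation and nearly all its rotation on the way to the saddle point.

213 reactions counted for the class: a median correction of +0.7 kcal/mol, four in five between -0.2 kcal/mol and +1.6 kcal/mol; here it lies inside that range.

What to try on a further reaction of the class: add 0.7 kcal/mol, allow a margin of 0.9 kcal/mol; at least four cases in five stayed inside that.

For this reaction the sum is 11.2 kcal/mol, the computed barrier 11.5 kcal/mol: a gap of 0.3 kcal/mol, inside the margin.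

How often such an estimate holds was counted on some computed cases of the class; for further cases it may hold less often.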